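Note to self on this step. Start with the drawing: `C[N:4]=[N+:9]=[N-:1].CC(=O)O[CH:5]=[CH2:8]>>CC(=O)O[C@H:5]1[N:4](C)[N:9]=[N:1][CH2:8]1`. N4 carries the methyl group, N9 sits in the middle of the azide chain with the formal plus charge, and N1 is the bare end with the formal minus. On the other partner, C5 carries the ester oxygen and one hydrogen, while C8 is a plain methylene end. New bonds go in at N4-C5 and N1-C8, so N4 ends up joined to the ester-bearing carbon and the product has a five-membered ring of three nitrogens and two carbons. N4-N9 drops to a single bond, and C5-C8 drops to a single bond. As drawn, from left to right, this step is a 1,3-dipolar cycloaddition of an azide to an alkene.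

From the structures alone the forecaster reasoned that the azide would be a poor dipole. It thought the alkene only modestly rich in electrons because the acyl group would damp the oxygen's donation. The forecaster judged that such a pair should be sluggish. The forecaster reasoned that the regiochemical match and a polar contribution would ease the barrier somewhat. For the energy of the whole step, the forecaster reasoned that trading two pi bonds for two sigma bonds should clearly release energy. It thought the weak nitrogen-nitrogen bonds would hold the driving force back. It assumed the ester group would add or remove little.

Now, how high is the climb? The level is ωB97M-V/def2-TZVP//B3LYP-D3(BJ)/def2-SVP in the gas phase, the energies are given in electronic energy and a barrier is counted from the separated molecules, unless something else is named. The reacting atoms form a ring of five atoms at the saddle point, and the calculation gives a barrier of 18.2 kcal/mol at ωB97M-V/def2-TZVP//B3LYP-D3(BJ)/def2-SVP in the gas phase, in electronic energy, above the separated molecules. The blind forecast of 23.0 kcal/mol for the barrier in electronic energy above the separated molecules at ωB97M-V/def2-TZVP//B3LYP-D3(BJ)/def2-SVP in the gas phase proved 4.8 kcal/mol too high.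

Next comes the choice of method: keeping the structures of the saddle point and of the minima on both sides as B3LYP-D3(BJ)/def2-SVP gave them, the barrier in electronic energy above the separated molecules in the gas phase is 12.2 kcal/mol at B3LYP-D3(BJ)/def2-SVP, 15.4 kcal/mol at PBE0-D3(BJ)/def2-TZVP, 20.7 kcal/mol at ωB97X-D/def2-TZVP and 18.2 kcal/mol at ωB97M-V/def2-TZVP. Taking the level that made the geometries as the reference, in electronic energy in the gas phase, the change from B3LYP-D3(BJ)/def2-SVP to PBE0-D3(BJ)/def2-TZVP//B3LYP-D3(BJ)/def2-SVP raises the barrier, counted from the separated molecules, by 3.2 kcal/mol. On the same reference, in electronic energy in the gas phase, the change from B3LYP-D3(BJ)/def2-SVP to ωB97X-D/def2-TZVP//B3LYP-D3(BJ)/def2-SVP raises the barrier, counted from the separated molecules, by 8.5 kcal/mol.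

Continuum solvent comes last. One solvent first: going from the gas phase to a conductor-like polarizable continuum model of acetonitrile at B3LYP-D3(BJ)/def2-SVP, in electronic energy, raises the barrier, counted from the separated molecules, by 2.2 kcal/mol. With the other treatment of that solvent, going from the gas phase to the SMD (solvation model based on density) continuum model of acetonitrile at B3LYP-D3(BJ)/def2-SVP, in electronic energy, moves the barrier, counted from the separated molecules, by 0.5 kcal/mol: the two values count as about the same. Switching solvent, going from the gas phase to a conductor-like polarizable continuum model of toluene at B3LYP-D3(BJ)/def2-SVP, in electronic energy, raises the barrier, counted from the separated molecules, by 1.2 kcal/mol. And with the other treatment once more, going from the gas phase to the SMD (solvation model based on density) continuum model of toluene at B3LYP-D3(BJ)/def2-SVP, in electronic energy, moves the barrier, counted from the separated molecules, by 0.5 kcal/mol: the two values count as about the same.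

The path ends at the ring product `CC(=O)O[C@@H]1CN=NN1C`. The step has a reaction energy of -30.8 kcal/mol at ωB97M-V/def2-TZVP//B3LYP-D3(BJ)/def2-SVP in the gas phase, in electronic energy, between the minima at the two ends of the path. The geometry's own level gives a reaction energy of -25.0 kcal/mol at B3LYP-D3(BJ)/def2-SVP in the gas phase, in electronic energy, between the minima at the two ends of the path. The separated species give a reaction energy of -36.1 kcal/mol at ωB97M-V/def2-TZVP//B3LYP-D3(BJ)/def2-SVP in the gas phase, in electronic energy, between the separate, relaxed molecules of the two sides. The blind forecast of -27.0 kcal/mol for the reaction energy in electronic energy between the separate, relaxed molecules of the two sides at ωB97M-V/def2-TZVP//B3LYP-D3(BJ)/def2-SVP in the gas phase proved 9.1 kcal/mol too high.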